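What could the forecaster see? Only the drawn structures, the list of bonds that change, the method and the medium. No energy, no length, no bond order from any calculation. I start from the same place.

The two molecules come first: partner A is `C[C:4](=O)[OH:6]`, which bears C4 and O6, and partner B is `C=[C:5]=[CH:2]C`, which bears C2 and C5. The product is `C=[C:5]([OH:6])[C@H:2](C)[C:4](C)=O`. I read the change off the drawing. C4-C2 forms. O6-C5 forms. C4-O6 breaks. The hydrogen on O6 is still on O6 in the product. The four atoms C4, O6, C5 and C2 make a ring of four at the transition state. That much is free to anyone.

Now the forecaster's reasoning. The forecaster pictured a single bond adding across a double bond through four centres. It reasoned that such an addition has no allowed path in one go, so the barrier should be very high. The forecaster thought the allene would help somewhat. It argued that C5 should accept an oxygen readily, and that C2 could then turn toward C4. The forecaster assumed the methyl group on C2 would push electron density to that carbon, and it thought the carbonyl oxygen would make C4 a good place to attack. Even so, the forecaster expected the cost of giving up a strong carbon-oxygen bond to keep the barrier high. For the geometry, it expected both new bonds to be partly made at the saddle point. The forecaster reasoned that oxygen attack at C5 should go ahead of carbon-carbon bonding, so the oxygen contact should be the shorter of the two. It judged that making and breaking would both be under way with the product groups still unfinished, so the transition state should lie midway.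

I take the geometry before anything else. The carbon-carbon contact is my opening question. The optimised saddle point has C4-C2 measuring 1.99 Å at the transition state. On that distance, the forecast of 2.10 Å for C4-C2 was 0.11 Å too long, which counts as a hit.

Next the oxygen contact. Here I find O6-C5 measuring 1.89 Å. The forecast of 1.95 Å for O6-C5 was 0.06 Å too long, which counts as a hit.

The bond that has to go is still there in part, with C4-O6 measuring 1.60 Å.

How far along is each bond? I need a convention: charges are IAO charges and bond orders are Wiberg bond orders in the IAO basis, at B3LYP-D3(BJ)/def2-SVP. With that fixed, C4-C2 has covered 45% of the way to its product bond order at the transition state. Then O6-C5 has covered 36% of the way to its product bond order, and C4-O6 has covered 41% of the way to its product bond order. By this measure, the guess that oxygen attack would go ahead of carbon-carbon bonding does not hold, though the oxygen contact is the shorter. One figure covers all three: on average the three forming and breaking bonds stand at 40% of their change in bond order. The spread among them is captured by a synchronicity of 0.94 at the transition state. Where that places the saddle point: the blind forecast that the transition state would be central holds: the saddle point is central.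

Now the energy. I fix the convention once: energies are given in electronic energy at ωB97M-V/def2-TZVP//B3LYP-D3(BJ)/def2-SVP in the gas phase, unless something else is named, and a barrier is counted from the complex of the two partners.

What does reaching this geometry cost each molecule? I split it. The 31.0 kcal/mol of electronic energy to distort partner A, the 16.2 kcal/mol of electronic energy to distort partner B and the electronic interaction energy of 4.8 kcal/mol between them add up to the barrier of 52.0 kcal/mol in electronic energy above the separated molecules at B3LYP-D3(BJ)/def2-SVP in the gas phase. Between the two molecules, the electronic distortion energy of partner B at B3LYP-D3(BJ)/def2-SVP in the gas phase, 16.2 kcal/mol, is smaller than that of partner A, 31.0 kcal/mol.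

What does the product end offer? The path closes with a reaction energy of -17.4 kcal/mol in electronic energy between the minima at the two ends of the path at ωB97M-V/def2-TZVP//B3LYP-D3(BJ)/def2-SVP in the gas phase.

Last, the height itself. I commit to the number from the complex. The climb comes out as a barrier in electronic energy above the complex of the two partners at ωB97M-V/def2-TZVP//B3LYP-D3(BJ)/def2-SVP in the gas phase that comes to 59.8 kcal/mol. Set against it, the blind forecast of 52.0 kcal/mol for the barrier in electronic energy above the complex of the two partners at ωB97M-V/def2-TZVP//B3LYP-D3(BJ)/def2-SVP in the gas phase was 7.8 kcal/mol too low.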